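`O=[S:7]1(=O)[CH2:2][CH:5]=[CH:10][CH:3]=[C:6](Oc2ccccc2)[CH2:4]1`

Two methylene carbons, C2 and C4, flank the sulfonyl group at S7 in the reaction as drawn, `O=[S:7]1(=O)[CH2:2][CH:5]=[CH:10][CH:3]=[C:6](Oc2ccccc2)[CH2:4]1>>O=[S:7]=O.c1ccc(O[C:6](/[CH:3]=[CH:10]\[CH:5]=[CH2:2])=[CH2:4])cc1`, and C6, next to C4, bears a phenoxy group. As drawn, from left to right, this step is a cheletropic loss of sulfur dioxide from a 2,7-dihydrothiepine 1,1-dioxide to a hexa-1,3,5-triene whose middle double bond is cis along the chain. The reactant is a seven-membered ring of one sulfur atom and six carbon atoms. S7 carries two oxygen atoms, each drawn with a double bond to sulfur, and has single bonds to C2 and C4. The ring holds two carbon-carbon double bonds, C5-C10 and C3-C6, joined through the single bond C10-C3. C3, C5 and C10 carry one hydrogen each, and C6 carries none. The products are two molecules. One is sulfur dioxide, S7 with its two oxygen atoms and no carbon partner. The other is an open chain of six carbons running C2, C5, C10, C3, C6, C4, with methylene ends at C2 and C4. Two bonds break, C2-S7 and C4-S7, and the ring opens with them. No new bond joins atoms that were apart in the reactant. C2-C5 rises to a double bond, as do C10-C3 and C6-C4. C5-C10 drops to a single bond, and C3-C6 drops to a single bond. Along the chain, the three double bonds of the triene alternate with two single bonds. All energies are electronic energies in the gas phase; only the level of the energy changes: the geometries are those of B3LYP-D3(BJ)/def2-SVP; by reaction energy is meant the difference between the separate, relaxed molecules of the two sides. For this step the calculation gives a reaction energy of 13.8 kcal/mol at B3LYP-D3(BJ)/def2-SVP and of 20.8 kcal/mol at ωB97M-V/def2-TZVP, a shift of +7.0 kcal/mol. In this class, with 137 steps counted, the shift has a median of +7.2 kcal/mol, eight of ten from +5.3 kcal/mol to +8.6 kcal/mol; among those counted, this step lies inside that span. Given a further step of the class, add 7.2 kcal/mol to the value at B3LYP-D3(BJ)/def2-SVP, and the result estimates its reaction energy at ωB97M-V/def2-TZVP, allowing 1.9 kcal/mol, as far as that span reaches from the median; what the margin covers is the shift's spread among the counted steps, not the error of either level. This step by the rule: 13.8 kcal/mol plus 7.2 kcal/mol comes to 21.0 kcal/mol, where ωB97M-V/def2-TZVP gives 20.8 kcal/mol; 0.2 kcal/mol apart, inside the margin.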